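The bonds to be made and broken in `N#C[C:8]1=[C:2](C#N)[C@:3]2(c3cccc(F)c3)[CH:9]=[CH:6][C@H:4]1[CH2:10][CH2:5]2>>N#C[c:8]1[c:2](C#N)[c:3](-c2cccc(F)c2)[cH:9][cH:6][cH:4]1.[CH2:10]=[CH2:5]` are two carbon-carbon bonds, C3-C5 and C4-C10, and both of them break. As drawn, from left to right, this step is a retro-Diels-Alder loss of an alkene from a bicyclooctadiene to an arene. The reactant is a bicyclic skeleton with C3 and C4 as its bridgeheads. Three two-carbon bridges join these atoms: C2 and C8, drawn with a double bond between them; C9 and C6, also drawn with a double bond; and C5 and C10, drawn with a single bond. C2 is attached to C3, and C8 to C4, and each of these two carbons carries a cyano group. C3 carries a meta-fluorophenyl group, and C4 carries one hydrogen. C9 and C6 carry one hydrogen each. C5 and C10 are methylene carbons, with C5 attached to C3 and C10 attached to C4. The breaking of C3-C5 and C4-C10 releases this saturated bridge as ethene, in which C10-C5 rises to a double bond. The six carbons C3, C2, C8, C4, C6 and C9 make up the ring of the arene. C3-C2, C3-C9, C8-C4 and C4-C6, drawn single in the reactant, gain double-bond character as ring bonds of the arene, whereas C2-C8 and C6-C9, drawn double in the reactant, become ring bonds of the same kind. C3 and C4, the two stereocentres drawn in the reactant, are stereocentres in neither product. Nothing was optimised in a solvent model: the gas-phase geometries are kept, and the energy in such a model is computed on them as they are; barriers are told in electronic energy, at B3LYP-D3(BJ)/def2-SVP; barriers are heights above the reactant at its lowest located minimum. The barrier of this step is 28.4 kcal/mol in the gas phase, 27.4 kcal/mol in a conductor-like polarizable continuum model of acetonitrile; the shift with the change of medium is -1.0 kcal/mol. In the class as counted, 158 steps, the same change of medium shifts the barrier by -0.7 kcal/mol in the median, and by -1.2 kcal/mol to -0.1 kcal/mol in eight of ten; this step belongs to those counted and lies within that span. With a further step of the class in view, its barrier in the gas phase less 0.7 kcal/mol stands for the one in the conductor-like model of acetonitrile, plus or minus 0.6 kcal/mol (so far does the span reach from its median); that margin is on the change of medium alone; more than half of the median shift is margin here (0.6 kcal/mol of 0.7 kcal/mol): the direction carries to a further step, the size much less so. This step's barrier by the rule is 28.4 kcal/mol less 0.7 kcal/mol, which is 27.7 kcal/mol; the calculation in the conductor-like model of acetonitrile gives 27.4 kcal/mol, a distance of 0.3 kcal/mol, inside the margin; had nothing been taken off, 1.0 kcal/mol would lie between the two.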